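Two bonds have to change in `C[C:1]([CH3:5])=[CH:4][C-:8](C)[N+:10]#[C:3]c1ccncc1>>C[C:1](=[CH2:5])/[CH:4]=[C:8](C)\[N:10]=[CH:3]\c1ccncc1`: H5-C5 breaks and H5-C3 forms. The step drawn here, read from left to right, is a [1,6] shift of hydrogen from a methyl group, cis to the dipole on the far carbon of the vinyl group, to the nitrile carbon of a C-vinyl nitrile ylide, giving a 2-azatriene.

Now read the rest of the drawing with me. What is C5 in the reactant? It is a methyl carbon on C1, and C1 carries a double bond to C4. What becomes of that chain in the product? C5-C1 rises to a double bond, C1-C4 drops to a single bond, and C4-C8 rises to a double bond. And the formal charges? The negative charge drawn on C8 and the positive charge drawn on N10 are gone in the product, where N10 is doubly bonded to C3, and C3 carries the former H5 and the pyridine ring.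

Where do the structures for this path come from? The saddle point and the minima on both sides were optimised at B3LYP-D3(BJ)/def2-SVP, and every other level you meet in this text is a single point on those structures. Three questions are open. How high is the barrier to moving H5? What does the reaction energy come to? How far do these numbers differ from level to level?

Before any number, one convention: unless the sentence names something else, read every energy as electronic energy at B3LYP-D3(BJ)/def2-SVP in the gas phase and every barrier as measured from the reactant at its lowest located minimum. So how high is it? On its way from C5 to C3, H5 crosses a barrier of 10.6 kcal/mol above the reactant at its lowest located minimum, in electronic energy at B3LYP-D3(BJ)/def2-SVP in the gas phase.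

Now keep the structures and change the level of the single point. Start with the pair of levels that share a functional and differ in basis set. One of them yields a barrier of 13.8 kcal/mol above the reactant at its lowest located minimum, in electronic energy at M06-2X/6-311+G(d,p)//B3LYP-D3(BJ)/def2-SVP in the gas phase. Its partner yields a barrier of 13.0 kcal/mol above the reactant at its lowest located minimum, in electronic energy at M06-2X/6-31G(d)//B3LYP-D3(BJ)/def2-SVP in the gas phase. Two further levels remain, each with a functional of its own. The next one has a barrier of 10.1 kcal/mol above the reactant at its lowest located minimum, in electronic energy at PBE0-D3(BJ)/def2-TZVP//B3LYP-D3(BJ)/def2-SVP in the gas phase. The last one in the series has a barrier of 12.5 kcal/mol above the reactant at its lowest located minimum, in electronic energy at ωB97X-D/6-311+G(d,p)//B3LYP-D3(BJ)/def2-SVP in the gas phase.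

What about the far end of the path, where the product lies? The level of the structures has a reaction energy that comes to -25.1 kcal/mol between the reactant and the product, each at its lowest located minimum, in electronic energy at B3LYP-D3(BJ)/def2-SVP in the gas phase. The pair sharing a functional has a reaction energy that comes to -27.8 kcal/mol between the reactant and the product, each at its lowest located minimum, in electronic energy at M06-2X/6-311+G(d,p)//B3LYP-D3(BJ)/def2-SVP in the gas phase and a reaction energy that comes to -28.2 kcal/mol between the reactant and the product, each at its lowest located minimum, in electronic energy at M06-2X/6-31G(d)//B3LYP-D3(BJ)/def2-SVP in the gas phase. Then come a reaction energy that comes to -25.3 kcal/mol between the reactant and the product, each at its lowest located minimum, in electronic energy at PBE0-D3(BJ)/def2-TZVP//B3LYP-D3(BJ)/def2-SVP in the gas phase and a reaction energy that comes to -26.5 kcal/mol between the reactant and the product, each at its lowest located minimum, in electronic energy at ωB97X-D/6-311+G(d,p)//B3LYP-D3(BJ)/def2-SVP in the gas phase.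

How far does each barrier lie from the value on the level of the structures? Take the levels in the order you have just seen. Begin with the pair again: with B3LYP-D3(BJ)/def2-SVP as the reference, M06-2X/6-311+G(d,p)//B3LYP-D3(BJ)/def2-SVP gives a barrier, counted from the reactant at its lowest located minimum, that is 3.2 kcal/mol higher, in electronic energy in the gas phase. For its partner, with B3LYP-D3(BJ)/def2-SVP as the reference, M06-2X/6-31G(d)//B3LYP-D3(BJ)/def2-SVP gives a barrier, counted from the reactant at its lowest located minimum, that is 2.4 kcal/mol higher, in electronic energy in the gas phase. Turning to the third functional, with B3LYP-D3(BJ)/def2-SVP as the reference, PBE0-D3(BJ)/def2-TZVP//B3LYP-D3(BJ)/def2-SVP moves the barrier, counted from the reactant at its lowest located minimum, by no more than 0.5 kcal/mol, in electronic energy in the gas phase: the two values count as about the same. Finally, with B3LYP-D3(BJ)/def2-SVP as the reference, ωB97X-D/6-311+G(d,p)//B3LYP-D3(BJ)/def2-SVP gives a barrier, counted from the reactant at its lowest located minimum, that is 1.9 kcal/mol higher, in electronic energy in the gas phase.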